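`Clc1cccc(C(c2cccc(Cl)c2)[S@H+:4][SiH2-:1])c1`

Two labels carry this reaction, S4-H4 and Si1-H4: `Clc1cccc(C(c2cccc(Cl)c2)[S@H+:4][SiH2-:1])c1>>Clc1cccc(C(c2cccc(Cl)c2)[S:4][SiH3:1])c1`. The bond S4-H4 has to break and the bond Si1-H4 has to form. The step drawn here, read from left to right, is a shift of a hydrogen from sulfur to silicon in the Lewis adduct of a silylene with a single thiol molecule, the second half of the insertion into the S-H bond, computed in the gas phase. On the left, S4 carries a formal plus charge and has three neighbours: H4, Si1 and the carbon that bears two chlorophenyl rings, each with its chlorine meta to that carbon. Si1 carries a formal minus charge and two hydrogens of its own. On the right both formal charges are gone, Si1 has three hydrogens and S4 has two neighbours. The two aromatic rings and their chlorines are drawn alike on both sides.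

As someone who plans reactions, I have two plain questions. How high is the barrier for carrying H4 across from S4 to Si1? How far does that number move when the level of theory changes? The saddle point and the minima on both sides were optimised at B3LYP-D3(BJ)/def2-SVP, and every other level is a single point on those geometries. Energies are given in electronic energy at B3LYP-D3(BJ)/def2-SVP in the gas phase and a barrier is counted from the reactant at its lowest located minimum, unless something else is named.

A barrier quoted in a paper always belongs to some level. I want the shifts in front of me before the values. Three other levels come in here, one at a time. Start with the level that shares its first name with the geometry's own. Going from B3LYP-D3(BJ)/def2-SVP to B3LYP/6-31G(d)//B3LYP-D3(BJ)/def2-SVP, in electronic energy in the gas phase, raises the barrier, counted from the reactant at its lowest located minimum, by 2.3 kcal/mol. Next comes a level with another functional name on the same basis set. Going from B3LYP-D3(BJ)/def2-SVP to PBE0-D3(BJ)/def2-SVP//B3LYP-D3(BJ)/def2-SVP, in electronic energy in the gas phase, moves the barrier, counted from the reactant at its lowest located minimum, by 0.5 kcal/mol: the two values count as about the same. The third level changes both names. Going from B3LYP-D3(BJ)/def2-SVP to ωB97M-V/def2-TZVP//B3LYP-D3(BJ)/def2-SVP, in electronic energy in the gas phase, raises the barrier, counted from the reactant at its lowest located minimum, by 3.6 kcal/mol.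

Now for the values themselves, with the geometry's own level in front and the others in the same order. One set of structures, the saddle point and the minima on both sides as optimised at B3LYP-D3(BJ)/def2-SVP, gives a barrier in electronic energy above the reactant at its lowest located minimum in the gas phase of 15.4 kcal/mol at B3LYP-D3(BJ)/def2-SVP, 17.7 kcal/mol at B3LYP/6-31G(d), 14.9 kcal/mol at PBE0-D3(BJ)/def2-SVP and 19.0 kcal/mol at ωB97M-V/def2-TZVP.

One question remains, and it concerns the two ends of the step. How does the neutral product stand against the adduct with its two formal charges? The geometry's own level closes the step with a reaction energy that comes to -44.6 kcal/mol between the reactant and the product, each at its lowest located minimum, in electronic energy at B3LYP-D3(BJ)/def2-SVP in the gas phase. From the first single point the calculation brings a reaction energy that comes to -43.5 kcal/mol between the reactant and the product, each at its lowest located minimum, in electronic energy at B3LYP/6-31G(d)//B3LYP-D3(BJ)/def2-SVP in the gas phase. The second single point lands on a reaction energy that comes to -45.7 kcal/mol between the reactant and the product, each at its lowest located minimum, in electronic energy at PBE0-D3(BJ)/def2-SVP//B3LYP-D3(BJ)/def2-SVP in the gas phase. The third arrives at a reaction energy that comes to -45.9 kcal/mol between the reactant and the product, each at its lowest located minimum, in electronic energy at ωB97M-V/def2-TZVP//B3LYP-D3(BJ)/def2-SVP in the gas phase.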